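`F[C:3](F)([C@@H:7]1[CH2:2][CH2:6][C@@H:4]([CH2:1][CH2:8]1)[c:5]1cc(C(=O)NN)nc2c1cccc2)F`

Every bond stays the same on both sides of this step. The quinoline stays on C4 through C5, its hydrazide stays in place, and the trifluoromethyl group stays on C7. Here is the molecule: `F[C:3](F)([C@@H:7]1[CH2:2][CH2:6][C@@H:4]([CH2:1][CH2:8]1)[c:5]1cc(C(=O)NN)nc2c1cccc2)F`. A neural network potential named OrbMol v2 provided the structures and energies. I read the moving part off the drawing: the ring C4-C6-C2-C7-C8-C1. The step is a cyclohexane ring leaving its chair. The chair is the one in which C5 on C4 is equatorial and C3 on C7 is axial. The path starts from this chair, which need not be the lower one.

The forecaster began from the drawing alone and saw two groups across the ring from each other, cis, with one of them forced axial in any chair. With the aryl group equatorial on C4, the trifluoromethyl group on C7 pressed against the axial hydrogens on its own face, and the forecaster took the start for a strained chair. Leaving the chair, the forecaster reasoned, swung that group outward and released part of the strain, and a twist-boat let both groups point roughly outward, which put the end form below what the parent ring offered. The barrier gained less, the forecaster thought, because torsions eclipsed around one side of the ring allowed only partial relief. The aryl group was taken to keep its rotation and stay outward, with minor friction from its peri hydrogen, and attraction across the ring was dismissed as negligible. The forecaster therefore settled on a barrier a little under the parent value and a twist-boat somewhat above the start.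

Now the calculation. A chair stands at the start and a twist-boat at the end. The ring's puckering amplitude goes from 0.56 Å in the chair to 0.60 Å at the top of the barrier and to 0.80 Å in the twist-boat. Gas-phase electronic energy is meant, counted from the first minimum. The ring needs a climb of 8.6 kcal/mol to the saddle point. The path started from a single starting conformer. The guess for the barrier, 9.5 kcal/mol, was 0.9 kcal/mol too high. The potential was trained to match ωB97M-V in def2-TZVPD. The end lies 3.5 kcal/mol above the start. I check the second call. The guess of 4.2 kcal/mol for end minus start came out 0.7 kcal/mol too high. I also note a return barrier of 5.1 kcal/mol. Other ways out of this chair, and the other chair, were not computed.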